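`C/[N+:6]([CH2-:9])=[CH:2]/c1ccc(F)cc1.C[CH:8]=[CH2:5]`

Five atoms make up the ring in which the bonds change: C2, N6 and C9 of `C/[N+:6]([CH2-:9])=[CH:2]/c1ccc(F)cc1`, and C5 and C8 of `C[CH:8]=[CH2:5]`. C2 bears the fluorophenyl ring, C9 is a methylene end with a formal negative charge beside the positively charged N6, and C8 bears the methyl group. Two new carbon-carbon bonds have to close this ring. In the drawn product C5-C8 drops to a single bond, and C2-N6 drops to a single bond.

Which end of one molecule meets which end of the other? Two pairings are open. In one, C2-C5 forms and C9-C8 forms, with the substituted carbons C2 and C8 kept apart: `C/[N+:6]([CH2-:9])=[CH:2]/c1ccc(F)cc1.C[CH:8]=[CH2:5]>>C[N:6]1[CH2:9][C@@H:8](C)[CH2:5][C@@H:2]1c1ccc(F)cc1`. In the other, C2-C8 forms and C9-C5 forms, with the substituted carbons bonded: `C/[N+:6]([CH2-:9])=[CH:2]/c1ccc(F)cc1.C[CH:8]=[CH2:5]>>C[N:6]1[CH2:9][CH2:5][C@@H:8](C)[C@@H:2]1c1ccc(F)cc1`.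

Does each pairing have one shape? Each comes in two, named endo and exo, with the methyl group as their reference. That makes four paths. The endo substituted carbons apart path ends in `C[C@H]1C[C@H](c2ccc(F)cc2)N(C)C1`, the exo substituted carbons bonded path in `C[C@@H]1CCN(C)[C@@H]1c1ccc(F)cc1`, the endo substituted carbons bonded path in `C[C@@H]1CCN(C)[C@H]1c1ccc(F)cc1` and the exo substituted carbons apart path in `C[C@@H]1C[C@H](c2ccc(F)cc2)N(C)C1`. What do the new bonds look like at each transition state, how high is each barrier, and can the calculation separate the paths?

The bonds come up for inspection here. Bond orders are Wiberg bond orders in the IAO basis, at B3LYP-D3(BJ)/def2-SVP. How far has each new bond come at the transition state?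

Take the apart pairing in its endo form. C2-C5 has covered 25% of the way to its product bond order at the transition state of the endo substituted carbons apart path, and C9-C8 has covered 28% of the way to its product bond order. C9-C8 and C2-C5 are about equally far along at the transition state of the endo substituted carbons apart path, and the two forming bonds have made 27% of their change in bond order on average at the transition state of the endo substituted carbons apart path.

Now the bonded pairing in its exo form, where C2-C8 and C9-C5 are the new bonds. C2-C8 has covered 21% of the way to its product bond order at the transition state of the exo substituted carbons bonded path, and C9-C5 has covered 31% of the way to its product bond order. Over the two bonds, the two forming bonds have made 26% of their change in bond order on average.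

The same pairing in its endo form comes next. C2-C8 has covered 24% of the way to its product bond order at the transition state of the endo substituted carbons bonded path, and C9-C5 has covered 29% of the way to its product bond order. Over the two bonds, the two forming bonds have made 27% of their change in bond order on average.

There remains the apart pairing in its exo form, with C2-C5 and C9-C8 as the new bonds. C2-C5 has covered 25% of the way to its product bond order at the transition state of the exo substituted carbons apart path, and C9-C8 has covered 28% of the way to its product bond order. C9-C8 and C2-C5 are about equally far along at the transition state of the exo substituted carbons apart path, and the two forming bonds have made 26% of their change in bond order on average at the transition state of the exo substituted carbons apart path.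

How high is each barrier? Unless something else is named, an energy here is an electronic energy at ωB97M-V/def2-TZVP on geometries from B3LYP-D3(BJ)/def2-SVP in the gas phase and a barrier is counted from the separated molecules. The calculation finds a barrier on the endo substituted carbons apart path of 3.2 kcal/mol in electronic energy above the separated molecules at ωB97M-V/def2-TZVP//B3LYP-D3(BJ)/def2-SVP in the gas phase. Next comes a barrier on the exo substituted carbons bonded path of 2.7 kcal/mol in electronic energy above the separated molecules at ωB97M-V/def2-TZVP//B3LYP-D3(BJ)/def2-SVP in the gas phase. After it stands a barrier on the endo substituted carbons bonded path of 3.1 kcal/mol in electronic energy above the separated molecules at ωB97M-V/def2-TZVP//B3LYP-D3(BJ)/def2-SVP in the gas phase. The remaining path has a barrier on the exo substituted carbons apart path of 2.1 kcal/mol in electronic energy above the separated molecules at ωB97M-V/def2-TZVP//B3LYP-D3(BJ)/def2-SVP in the gas phase.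

Do these barriers single out one path? The four values span a range of 1.1 kcal/mol between the lowest and the highest value of the barrier in electronic energy above the separated molecules at ωB97M-V/def2-TZVP//B3LYP-D3(BJ)/def2-SVP in the gas phase in the series. The barrier in electronic energy above the separated molecules at ωB97M-V/def2-TZVP//B3LYP-D3(BJ)/def2-SVP in the gas phase of the exo substituted carbons apart path and that of the exo substituted carbons bonded path lie 0.6 kcal/mol apart, which counts as about the same. The exo substituted carbons apart path and the exo substituted carbons bonded path lie too close to name a winner.

How do the two forms of the apart pairing stand against each other? The barrier in electronic energy above the separated molecules at ωB97M-V/def2-TZVP//B3LYP-D3(BJ)/def2-SVP in the gas phase on the exo substituted carbons apart path, 2.1 kcal/mol, is lower than that on the endo substituted carbons apart path, 3.2 kcal/mol.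

And the two forms of the bonded pairing? The barrier in electronic energy above the separated molecules at ωB97M-V/def2-TZVP//B3LYP-D3(BJ)/def2-SVP in the gas phase on the endo substituted carbons bonded path, 3.1 kcal/mol, and that on the exo substituted carbons bonded path, 2.7 kcal/mol, are about the same.

What separates the exo form of one pairing from the endo form of the other? The barrier in electronic energy above the separated molecules at ωB97M-V/def2-TZVP//B3LYP-D3(BJ)/def2-SVP in the gas phase of the exo substituted carbons apart path lies 1.1 kcal/mol below that of the endo substituted carbons bonded path.

How evenly do the two new bonds move on each path? In rising order of the synchronicity at the transition state: the exo substituted carbons bonded path, 0.82; the endo substituted carbons bonded path, 0.90, and the endo substituted carbons apart path, 0.93, and the exo substituted carbons apart path, 0.93, about the same.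

Where on the path do the transition states stand? The transition state is early in all four paths.

What energy do the four products carry against the starting molecules? The calculation arrives at a reaction energy of -72.1 kcal/mol in electronic energy between the separate, relaxed molecules of the two sides at ωB97M-V/def2-TZVP//B3LYP-D3(BJ)/def2-SVP in the gas phase on the endo substituted carbons apart path. Beside it stands a reaction energy of -71.2 kcal/mol in electronic energy between the separate, relaxed molecules of the two sides at ωB97M-V/def2-TZVP//B3LYP-D3(BJ)/def2-SVP in the gas phase on the exo substituted carbons bonded path. Then there is a reaction energy of -72.9 kcal/mol in electronic energy between the separate, relaxed molecules of the two sides at ωB97M-V/def2-TZVP//B3LYP-D3(BJ)/def2-SVP in the gas phase on the endo substituted carbons bonded path. The remaining product comes with a reaction energy of -72.2 kcal/mol in electronic energy between the separate, relaxed molecules of the two sides at ωB97M-V/def2-TZVP//B3LYP-D3(BJ)/def2-SVP in the gas phase on the exo substituted carbons apart path.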